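The bonds to be made and broken, named by their atom labels, can be read from the reaction as drawn: `C[N+:2](C)(C)[N-:3][C:6](=[O:7])[c:4]1ccccc1Cl>>C[N:2](C)C.Clc1cccc[c:4]1[N:3]=[C:6]=[O:7]`. As drawn, from left to right, this step is a Curtius-type rearrangement of an N-acyl aminimide, the carbon group passing from the acyl carbon to nitrogen as the tertiary amine leaves. On the left stands a single molecule, the aminimide `C[N+:2](C)(C)[N-:3][C:6](=[O:7])[c:4]1ccccc1Cl`. N2 carries three methyl groups and N3, and bears the formal positive charge. N3 bears the formal negative charge and has two neighbours, N2 and the carbonyl carbon C6. C6 is double-bonded to O7 and singly bonded to C4, a carbon of a benzene ring. One of the ring atoms next to C4 bears a chlorine atom. On the right stand two neutral molecules, trimethylamine `C[N:2](C)C` and the aryl isocyanate `[O:7]=[C:6]=[N:3][c:4]1ccccc1Cl`. N3-N2 breaks, and N2 ends up in the amine with its three methyl groups. C4-C6 breaks and C4-N3 forms, and the ring is then bonded through C4 to N3 in place of C6. C6-N3 rises to a double bond. In the isocyanate, C6 has two neighbours, N3 and O7, and N3 has two, C4 and C6. One set of geometries, optimised at B3LYP-D3(BJ)/def2-SVP, serves both levels; each reaction energy is taken between the separate, relaxed molecules of the two sides; electronic energies in the gas phase are used throughout. From B3LYP-D3(BJ)/def2-SVP to ωB97M-V/def2-TZVP this step's reaction energy goes from -23.6 kcal/mol to -19.8 kcal/mol; the shift is +3.8 kcal/mol. For this class (33 counted steps), shifts run from +2.3 kcal/mol to +3.3 kcal/mol in eight cases of ten, with a median of +3.1 kcal/mol; this step, one of those counted, lies over that span. With a further step of this class in hand, add 3.1 kcal/mol to the value at B3LYP-D3(BJ)/def2-SVP, and the result estimates that step's reaction energy at ωB97M-V/def2-TZVP, with a margin of 0.8 kcal/mol (how far that span reaches from its median); the margin tells how well the one level can stand in for the other in this class, not how accurate either is. For this step the rule yields -23.6 kcal/mol plus 3.1 kcal/mol, that is -20.5 kcal/mol; the calculation at ωB97M-V/def2-TZVP has -19.8 kcal/mol; the two values lie 0.7 kcal/mol apart, inside the margin; the rule aside, 3.8 kcal/mol separates the value at B3LYP-D3(BJ)/def2-SVP from the value at ωB97M-V/def2-TZVP; since the margin is the span's longer side, a step beyond the end nearer the median can still lie inside it.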